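`F[C:7]F.CCC[C:4](C)=[CH2:1]`

On the left, C7 of `F[C:7]F` carries two fluorines and nothing else: this is difluorocarbene. Its partner `CCC[C:4](C)=[CH2:1]` is an alkene with a methyl group and a propyl chain on C4, while C1, the other end of the double bond, is a methylene end with two hydrogens. On the right stands `CCC[C@@:4]1(C)[C:7](F)(F)[CH2:1]1`, one molecule holding all the atoms of both partners. As drawn, from left to right, this step is an addition of a singlet carbene to an alkene (cyclopropanation).

Two bonds form, C7-C1 and C7-C4, and both start from the one carbon C7. No drawn bond is gone outright, and C1-C4 drops to a single bond. The product has a three-membered ring. On the product side, C4 has four carbon neighbours: the methyl group, the propyl chain, C1 and C7. It is drawn with one defined handedness. C7 now bears its two fluorines beside two carbon neighbours.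

Both levels are run on one set of geometries, from B3LYP-D3(BJ)/def2-SVP; reaction energies are differences between the separate, relaxed molecules of the two sides; all energies are electronic energies in the gas phase. For this step the calculation gives a reaction energy of -55.9 kcal/mol at B3LYP-D3(BJ)/def2-SVP and of -47.1 kcal/mol at B3LYP-D3(BJ)/def2-TZVP: the reaction energy shifts by +8.8 kcal/mol. Within the class, over 153 counted steps, the median shift is +9.4 kcal/mol, with eight of ten between +8.7 kcal/mol and +10.1 kcal/mol; this step, one of those counted, lies inside that span. For a further step in this class, the class's rule gives that step's reaction energy at B3LYP-D3(BJ)/def2-TZVP as the one at B3LYP-D3(BJ)/def2-SVP plus 9.4 kcal/mol; 0.7 kcal/mol is the margin, that span's farthest reach from its median; that margin is on the change of level alone. Worked on this step, -55.9 kcal/mol plus 9.4 kcal/mol makes -46.5 kcal/mol, against -47.1 kcal/mol at B3LYP-D3(BJ)/def2-TZVP, 0.6 kcal/mol away, inside the margin; without the median shift the two values lie 8.8 kcal/mol apart.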